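You begin with what sits beside each moving bond, and compound P, `C([n:5]1c(c2c(cc(C)n2[n:7][c:3]1-[c:2]1[cH:6]cc(c[c:4]1[Cl:1])OC)C(CC)CC)=O)C`, comes first. Next to the axis of compound P, C6 bears a hydrogen, C4 bears a chlorine, N7 is bare and N5 bears a methylene carbon. Its C2-C3 bond ties a benzene ring, with a methoxy group across the ring from C2, to a six-membered ring that holds a carbonyl group beside N5. That six-membered ring is fused to a five-membered ring carrying a methyl group and a branched alkyl group. Where do the numbers in this account come from? Behind coordinates and energies stands OrbMol v2 (a neural network potential).

Now turn to compound Q, `[CH2:15](O)[c:13]1[c:14]([n:9]n(-c2ccccc2)c1)-[c:11]1[cH:8]cc(c[c:10]1Cl)Cl`. Around C14-C11 of compound Q, C13 bears a methylene carbon, N9 is bare, C10 bears a chlorine and C8 bears a hydrogen. Here C14-C11 links a benzene ring, with a further chlorine across the ring from C11, to a five-membered ring with two adjacent nitrogens, and a phenyl group sits on the nitrogen bonded to N9. The methylene carbon on C13 carries a hydroxyl group.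

Last you meet compound R, `C(C)[CH2:22][c:19]1sc(NC(=O)c2snnc2C)[n:21][c:18]1-[c:17]1[cH:23]cc(c[c:20]1Cl)Cl`. Next to the axis of compound R, C19 bears a methylene carbon, N21 is bare, C20 bears a chlorine and C23 bears a hydrogen. Its C18-C17 bond links a benzene ring, again with a further chlorine across from the axis, to a five-membered ring holding sulfur and nitrogen. The methylene carbon on C19 begins a propyl chain, and the carbon between the sulfur and N21 bears an amide nitrogen, which leads out to another five-membered ring with sulfur, two nitrogens and a methyl group.

Each shows the passage of two linked aromatic rings through a common plane. What meets what on the way over? At the saddle point C4 of compound P faces N7 and C6 faces N5. Where C4 of compound P passes N7, the nearest approach is Cl1···N7 at 2.78 Å. And how far does the pair of rings turn? The angle between the two ring planes of compound P is about 80° in the form it leaves, 11° in the transition state and about 85° in the form it reaches.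

Take the second case the same way. In the flat form of compound Q C13 lines up with C8, and N9 with C10. Where C13 of compound Q passes C8, H15···H8 closes to 2.04 Å at the saddle point. The twist of one ring against the other of compound Q reads 5° at the saddle point, against about 50° in the form it leaves and about 90° in the form it reaches.

Then the third. At the transition state C19 of compound R faces C23 and N21 faces C20. At the transition state, where C19 of compound R meets C23, H22···H23 is down to 1.78 Å. At the saddle point the twist about C18-C17 of compound R comes to 0°; it is about 65° in the form it leaves and about 75° in the form it reaches. The potential stands in for ωB97M-V with def2-TZVPD.

How do the three barriers rank? The measure is gas-phase electronic energy, from the starting form. You read a climb of 4.2 kcal/mol to the saddle point for compound Q and a barrier of 11.0 kcal/mol for compound R. The last entry is a barrier of 18.3 kcal/mol for compound P. A single starting conformer stands behind each barrier. And the two ends of each path? End minus start of compound P is 0.8 kcal/mol, too little to call one the lower. Each molecule has a single computed saddle point here, and others may exist. The end of compound Q lies at 0.2 kcal/mol against the start, which counts as level. From the lowest barrier to the highest the order is compound Q, compound R, compound P. End minus start of compound R is 0.6 kcal/mol, too little to call one the lower. These are different molecules, so a gap in barrier need not come from the axis alone.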